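`CN(C)C(=O)[CH:9]=[N+:3]=[N-:8].CC(=O)[C:2]#[CH:1]`

Notes to self on what I mean when I write "the barrier" for this cycloaddition.

The ring in which the bonds change has five atoms: C9, N3 and N8 from the diazo compound `CN(C)C(=O)[CH:9]=[N+:3]=[N-:8]`, C2 and C1 from the alkyne `CC(=O)[C:2]#[CH:1]`. C9 carries the dimethylamide group, C2 carries the acetyl group, and C1 is the end of the alkyne that bears a hydrogen. C9-C1 forms and N8-C2 forms, which closes the ring of `CC(=O)[C:2]1=[CH:1][C@@H:9](C(=O)N(C)C)[N:3]=[N:8]1`. In the drawing, C9-N3 drops to a single bond, and C1-C2 goes from triple to double. Two molecules go in and one comes out.

One saddle point, then, but how high is it, and which kind of energy do I quote? How far do the numbers move when the same geometries are handed to another functional?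

Convention for everything below: barriers are counted from the separated molecules; unless something else is named they are given in electronic energy, in the gas phase, at ωB97M-V/def2-TZVP//B3LYP-D3(BJ)/def2-SVP.

On that footing the calculation gives a barrier in electronic energy above the separated molecules at ωB97M-V/def2-TZVP//B3LYP-D3(BJ)/def2-SVP in the gas phase that comes to 14.7 kcal/mol. I go on from here one kind of energy at a time.

Zero-point energy comes next, and with it I get a barrier in electronic energy with zero-point energy above the separated molecules at ωB97M-V/def2-TZVP//B3LYP-D3(BJ)/def2-SVP in the gas phase that comes to 15.9 kcal/mol. For the enthalpy, going from electronic energy to enthalpy at B3LYP-D3(BJ)/def2-SVP in the gas phase moves the barrier, counted from the separated molecules, by 0.8 kcal/mol, which counts as about the same.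

Now the free energy. The free energy of activation is the difference in free energy between the saddle point and the chosen starting point, and it is the quantity that enters the rate expression of transition state theory. For this step, going from electronic energy to free energy (harmonic, 1 atm) at B3LYP-D3(BJ)/def2-SVP in the gas phase raises the barrier, counted from the separated molecules, by 13.5 kcal/mol. The resulting height is a barrier in free energy (harmonic, 1 atm) above the separated molecules at ωB97M-V/def2-TZVP//B3LYP-D3(BJ)/def2-SVP in the gas phase that comes to 28.2 kcal/mol.

What happens if the low modes are handled differently? With that treatment the computed value is a barrier in free energy (low modes after Grimme, 1 atm) above the separated molecules at ωB97M-V/def2-TZVP//B3LYP-D3(BJ)/def2-SVP in the gas phase that comes to 29.4 kcal/mol.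

Next the level of theory, back in the bare energy. Keeping every structure fixed, the barrier in electronic energy above the separated molecules in the gas phase, always with the saddle point and the minima on both sides as optimised at B3LYP-D3(BJ)/def2-SVP, comes to 8.7 kcal/mol at B3LYP-D3(BJ)/def2-SVP, 11.7 kcal/mol at M06-2X/6-31G(d), 15.6 kcal/mol at M06-2X/def2-TZVP, 12.5 kcal/mol at ωB97X-D/def2-SVP and 14.7 kcal/mol at ωB97M-V/def2-TZVP. Against the level that made the geometries, in electronic energy in the gas phase, the change from B3LYP-D3(BJ)/def2-SVP to M06-2X/6-31G(d)//B3LYP-D3(BJ)/def2-SVP raises the barrier, counted from the separated molecules, by 3.0 kcal/mol. With the same functional and the other basis, in electronic energy in the gas phase, the change from B3LYP-D3(BJ)/def2-SVP to M06-2X/def2-TZVP//B3LYP-D3(BJ)/def2-SVP raises the barrier, counted from the separated molecules, by 6.9 kcal/mol. For the remaining functional, in electronic energy in the gas phase, the change from B3LYP-D3(BJ)/def2-SVP to ωB97X-D/def2-SVP//B3LYP-D3(BJ)/def2-SVP raises the barrier, counted from the separated molecules, by 3.8 kcal/mol.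

Last, the standard state, which I left for the end on purpose. With the low modes after Grimme it yields a barrier in free energy (low modes after Grimme, 1 M) above the separated molecules at ωB97M-V/def2-TZVP//B3LYP-D3(BJ)/def2-SVP in the gas phase that comes to 27.5 kcal/mol. In the harmonic treatment the optimised structures lead to a barrier in free energy (harmonic, 1 M) above the separated molecules at ωB97M-V/def2-TZVP//B3LYP-D3(BJ)/def2-SVP in the gas phase that comes to 26.3 kcal/mol.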